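`c1c(S(c2[n+]([O-])onc2OC[C@@H:1]2O[C@H](C[C@H:7]2[O:3][C:5](=[O:4])C)n2cc(c(=O)[nH]c2=O)F)(=O)=O)cccc1`

The bonds to make and break, O4-H1, O3-C7 and C1-H1, all stand in the step we have on the board: `c1c(S(c2[n+]([O-])onc2OC[C@@H:1]2O[C@H](C[C@H:7]2[O:3][C:5](=[O:4])C)n2cc(c(=O)[nH]c2=O)F)(=O)=O)cccc1>>C[C:5](=[O:3])[OH:4].[C@@H]1(n2cc(F)c(=O)[nH]c2=O)O[C:1](COc2no[n+](c2S(c2ccccc2)(=O)=O)[O-])=[CH:7]C1`. The drawing shows a loss of acetic acid from an acetate. Reading the two sides, we see that O4-H1 forms, and that O3-C7 and C1-H1 break. In the drawn structures, C5-O4 falls to a single bond, and C5-O3 and C7-C1 each rise to a double bond.

Let us look at what sits on these atoms. The reactant holds a five-membered ring with one oxygen in it. C7 is a ring carbon, and it carries the acetate group through O3. C1 is its neighbour in the ring, and it bears H1, the ring oxygen and a methylene group that carries the side chain. O4 is the carbonyl oxygen on C5, so the atom that takes up H1 belongs to the very group that leaves C7.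

What do we want to know, then? How stretched is O3-C7 at the transition state? Where does H1 stand between C1 and O4? And what do the bonds inside the acetate group look like there?

Let us set the pictures side by side. In the reactant we read an O3-C7 distance of 1.43 Å at the path's reactant end and a C1-H1 distance of 1.09 Å at the reactant end of the path. The saddle point shows O4-H1 at 1.25 Å and O3-C7 at 1.93 Å and C1-H1 at 1.38 Å. The acetic acid carries O4-H1 measuring 0.97 Å at the path's end.

We want a number on each bond at the transition state as well, and bond orders are Wiberg's, by GFN2-xTB. For the three bonds that form or break, we find O4-H1 with a bond order of 0.42 in the transition structure, O3-C7 with a bond order of 0.37 and C1-H1 with a bond order of 0.40. What about the two carbon-oxygen bonds of the acetate group and the ring bond between C7 and C1? Those come to C5-O4 with a bond order of 1.39, C5-O3 with a bond order of 1.48 and C7-C1 with a bond order of 1.31.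

Before we ask how high the step is, we fix our terms: gas-phase electronic energy is meant, measured from the starting minimum. The source of the structures and energies is OrbMol v2, which is a neural network potential. The potential imitates ωB97M-V in def2-TZVPD. Every electronic energy holds a correction from a small network taught on similar steps at the potential's target DFT level. So how high is it? The step asks for a 50.9 kcal/mol barrier. And where does the step finish? The calculation finds a 5.3 kcal/mol reaction energy from start to end of the path, the products lying together as one complex. One starting conformer lies behind the barrier. Zero-point energy is missing from the electronic energies, while a hydrogen moves in this step.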